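How high is the barrier of this step, and how far does the number differ from one level of theory to another?

Let us begin with the drawing, and take it slowly: `C[C:6](O[CH:3](N)[CH:5](N)[CH3:7])=[O:4]>>C[C:6]1([OH:4])O[CH:3]1N.N[CH:5]=[CH2:7]`. On the left, C6 carries a methyl group, the doubly bonded O4 and the ester oxygen. That oxygen is bonded to C3, which also bears an amino group. C3 is joined to C5, which has an amino group of its own and is bonded to the methyl carbon C7. H7 is one of the hydrogens on C7.

Now compare the two sides. C3-C6 forms and O4-H7 forms, while C3-C5 breaks and C7-H7 breaks. C5-C7 rises to a double bond and C6-O4 drops to a single bond. One product has a three-membered ring of C6, the ring oxygen and C3, with a hydroxyl group on C6. The other carries its amino group on C5.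

The saddle point and the minima on both sides were optimised at B3LYP-D3(BJ)/def2-SVP. At that saddle point the reacting atoms form a ring of six atoms. Every other level is a single point on those geometries. What does each one do to the barrier? And what are the barriers themselves?

One convention comes before the energies: barriers are counted from the minimum at the reactant end of the path; unless something else is named they are given in electronic energy, in the gas phase, at B3LYP-D3(BJ)/def2-SVP.

Start with the dispersion term. At B3LYP-D3(BJ)/def2-SVP, in electronic energy, the D3(BJ) dispersion term lowers the barrier, counted from the minimum at the reactant end of the path, by 1.6 kcal/mol. Then comes a different functional with a different basis set. In electronic energy in the gas phase, the change from B3LYP-D3(BJ)/def2-SVP to M06-2X/def2-TZVP//B3LYP-D3(BJ)/def2-SVP raises the barrier, counted from the minimum at the reactant end of the path, by 3.8 kcal/mol.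

Now the barriers themselves. With the saddle point and the minima on both sides kept as optimised at B3LYP-D3(BJ)/def2-SVP, the barrier in electronic energy above the minimum at the reactant end of the path in the gas phase comes to 76.6 kcal/mol at B3LYP-D3(BJ)/def2-SVP, 78.2 kcal/mol at B3LYP/def2-SVP and 80.4 kcal/mol at M06-2X/def2-TZVP.

What about the reaction energy, taken in the same order? The step carries a 41.8 kcal/mol reaction energy in electronic energy between the minima at the two ends of the path at B3LYP-D3(BJ)/def2-SVP in the gas phase. Next in the order stands a 41.1 kcal/mol reaction energy in electronic energy between the minima at the two ends of the path at B3LYP/def2-SVP//B3LYP-D3(BJ)/def2-SVP in the gas phase. The third entry is a 40.0 kcal/mol reaction energy in electronic energy between the minima at the two ends of the path at M06-2X/def2-TZVP//B3LYP-D3(BJ)/def2-SVP in the gas phase.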